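A: Start with what changes across the whole step: `[CuH:1]<-1(<-[CH:3](=[CH2:5]1)[C@H](CCC(=O)N1C[C@H](CCC1)C(OC)=O)N)<-[C:4]1N(C=CN1c1c(cccc1C)C)c1c(cccc1C)C>>[Cu:1](<-[C:4]1N(C=CN1c1c(cccc1C)C)c1c(cccc1C)C)[C@@H:3]([CH3:5])[C@H](CCC(=O)N1CCC[C@@H](C1)C(=O)OC)N`

B: By the drawing, C5-H1 forms, and Cu1-H1 and Cu1-C5 break.

A: What happens here is an insertion of an alkene into a copper-hydrogen bond that leaves copper on the inner carbon.

B: What do we have to work from?

A: OrbMol v2 (a neural network potential) supplied structures and energies; OrbMol v2 approximates ωB97M-V/def2-TZVPD; a small network trained at that level on similar steps corrected geometries and energies alike.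

B: Then read the drawing for me. What sits on Cu1?

A: An arrow shows a ligand atom that lends electrons to the metal, and neighbouring carbons with arrows are held side-on as one unit. H1 sits on Cu1, and C3 and C5 are the alkene carbons held beside it. The ligands of Cu1 at the start include a dixylyl imidazolylidene carbene.

B: And the rest of the alkene?

A: C5 is the end carbon. C3 carries a carbon bearing an amino group, and the chain from there ends in an amide of a piperidine ring with a methyl ester.

B: Which end takes H1?

A: In the drawn product, C5 takes it and becomes a methyl group, while Cu1 stays on C3 as an alkyl. The direction of addition was set by the drawing and not found by the calculation, and the direction with Cu1 on C5 is not told here.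

B: Did any other part of the chain get a turn?

A: No other reactive group of the molecule was tried.

B: Which spin state?

A: All three points were computed with paired spins, as a singlet.

B: Now the shape. Follow the new bond to H1.

A: C5-H1 is 1.60 Å at the top and 1.09 Å at the finish.

B: And the bond it leaves?

A: Cu1-H1 is 1.58 Å at the outset and 1.63 Å at the top.

B: What about the link from the metal to the end carbon?

A: Cu1-C5 is 2.03 Å at the top, against 2.02 Å at the outset and 2.95 Å at the finish.

B: And the alkene itself?

A: C3-C5 passes from 1.38 Å through 1.45 Å at the top to 1.53 Å.

B: How does the metal sit on its remaining partners?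

A: At the finish Cu1-C3 is 1.96 Å. Cu1-C4 moves from 1.91 Å at the top to 1.92 Å at the finish.

B: On to the energies.

A: Gas-phase electronic energy is meant, counted from the starting form.

B: What must the step climb?

A: It climbs a 12.8 kcal/mol barrier. The barrier is that of a single initial conformer.

B: And where does it end up?

A: Counted from the start, the final form is 24.1 kcal/mol lower. That leaves an activation barrier of 36.9 kcal/mol for the way back.

B: Is anything left out of these energies?

A: Zero-point energy is not part of the electronic energies, while a hydrogen moves in this step.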